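Student: Which bonds go when this tetrazole gives up dinitrogen, and what stands on each side of the step?

Tutor: Start with the groups on the reacting atoms, in the step as drawn: `C[n:6]1[n:7][n:2][c:9](-c2ccc(-c3cccc(C(F)(F)F)c3)o2)[n:8]1>>C[N-:6][N+:8]#[C:9]c1ccc(-c2cccc(C(F)(F)F)c2)o1.[N:7]#[N:2]`. As drawn, from left to right, this step is a loss of dinitrogen from a 2-substituted tetrazole to a nitrile imine. A methyl group sits on N6, and C9 carries a furan ring, bound through a furan carbon beside the furan oxygen. The other furan carbon beside that oxygen holds a phenyl ring, and this phenyl ring has a trifluoromethyl group meta to its link with the furan.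

The reactant, `C[n:6]1[n:7][n:2][c:9](-c2ccc(-c3cccc(C(F)(F)F)c3)o2)[n:8]1`, is built on a five-membered ring of four nitrogens and one carbon. Going round it, you meet N6, N7, N2, C9 and N8, and then N6 again.

The product side has two molecules. One is dinitrogen, `[N:7]#[N:2]`, whose atoms are N7 and N2, neighbours in the ring. The other is the open chain `C[N-:6][N+:8]#[C:9]c1ccc(-c2cccc(C(F)(F)F)c2)o1`, which runs from the methyl group through N6 and N8 to C9 and on to the furan ring.

Two ring bonds are gone: C9-N2 and N6-N7. No pair of atoms that is unbonded on the reactant side is bonded on the product side. The drawing gives N7-N2 as a triple bond in the product, and C9-N8 as a triple bond too. In the open chain, N6 bears a formal negative charge and N8 a formal positive charge.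

The comparison is of electronic energies in the gas phase; both levels are run on one set of geometries, from B3LYP-D3(BJ)/def2-SVP; by reaction energy is meant the difference between the separate, relaxed molecules of the two sides. This step's reaction energy is 22.3 kcal/mol at M06-2X/def2-TZVP and 25.4 kcal/mol at ωB97M-V/def2-TZVP: a shift of +3.1 kcal/mol. Over 274 counted steps of this class, the median shift is +3.6 kcal/mol and eight of ten fall between +3.0 kcal/mol and +5.4 kcal/mol; among those counted, this step lies inside that span. With a further step of this class in hand, the reaction energy at ωB97M-V/def2-TZVP is estimated as the one at M06-2X/def2-TZVP plus 3.6 kcal/mol, allowing 1.8 kcal/mol (how far that span reaches from its median); such a margin covers the move from one level to the other and says nothing of the error left at the second. Worked on this step, 22.3 kcal/mol plus 3.6 kcal/mol makes 25.9 kcal/mol, where ωB97M-V/def2-TZVP gives 25.4 kcal/mol, 0.5 kcal/mol away, inside the margin.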